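In `COC(=O)[c:4]1nc[cH:2][n:1][n:6]1.CO[C:9]#[CH:3]>>COC(=O)[c:4]1nc[cH:2][cH:3][c:9]1OC.[N:1]#[N:6]`, a substituent sits on one reacting carbon of each reactant. In the triazine `COC(=O)[c:4]1nc[cH:2][n:1][n:6]1`, C4 carries the methyl ester group and stands between N6 and an unlabelled ring nitrogen, while C2, bonded to N1, carries one hydrogen. In methoxyacetylene `CO[C:9]#[CH:3]`, C9 carries the methoxy group through its oxygen, and C3 is the terminal carbon with one hydrogen. As drawn, from left to right, this step is a Diels-Alder reaction of a triazine or pyridazine with an alkyne in which dinitrogen leaves in the same kinetic step. From the saddle point the path followed at this level leads down to the aromatic ring and dinitrogen and passes the bicyclic adduct's geometry without stopping at a minimum. The triazine ring is six-membered and holds three nitrogens: N1 and N6 are neighbours, and the third nitrogen lies between C4 and an unlabelled ring carbon. Two carbon-carbon bonds form: C4-C9 joins the ester-bearing ring carbon to the methoxy-bearing alkyne carbon, and C2-C3 joins the two hydrogen-bearing carbons. Two carbon-nitrogen bonds break, C4-N6 and N1-C2, and N1 and N6 leave as dinitrogen, `N#N`. The new ring in `COC(=O)[c:4]1nc[cH:2][cH:3][c:9]1OC` is a pyridine whose nitrogen is the third triazine nitrogen: C4 bears the ester group beside that nitrogen, and C9 bears the methoxy group beside C4. Geometries from B3LYP-D3(BJ)/def2-SVP; on them electronic energies in the gas phase, barriers from the separated molecules. 14.9 kcal/mol at B3LYP-D3(BJ)/def2-SVP, 21.4 kcal/mol at ωB97M-V/def2-TZVP: this step's barrier moves by +6.5 kcal/mol between the two. The median move among 296 steps of its class computed alike is +4.1 kcal/mol; eight of ten moves range from +3.0 kcal/mol to +6.4 kcal/mol: this step lies over the upper end of that span. On a next step computed alike the B3LYP-D3(BJ)/def2-SVP barrier and the class's median together estimate the barrier that ωB97M-V/def2-TZVP would give, allowance 2.3 kcal/mol: the sum lay that near in eight of ten or more of the steps counted. Before anything is added, this step's two barriers stand 6.5 kcal/mol apart; counting the median in, the sum is 19.0 kcal/mol, the distance 2.4 kcal/mol: outside the allowance. This step is itself among the 296 steps counted.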